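Here is the problem as it is set. We are given `O=C[N:1]=[CH2:9].C[O:5][CH2:3]C>>C[O:5][CH2:9][N:1](C=O)[CH2:3]C`, in which the ether `C[CH2:3][O:5]C` adds to `[CH2:9]=[N:1]C=O` and gives the single product `C[CH2:3][N:1](C=O)[CH2:9][O:5]C`. How high is the barrier, and which of the two new bonds, O5-C9 or C3-N1, is further along at the transition state? For the convention, energies are given in electronic energy at B3LYP-D3/TZVP in the gas phase, unless something else is named, and a barrier is counted from the separate reactants, each as the data set optimised it on its own. The energies are the RGD1 data set's own, at B3LYP-D3/TZVP; the set assigned the saddle point to this reaction with a trained classifier and reports no path followed from it at a DFT level; bond orders and charges are ours, at B3LYP-D3(BJ)/def2-SVP on the data set's geometries.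

We begin with the drawn structures. In the reactants, N1 and C9 share a double bond, and N1 also carries the formyl group. In the ether, O5 sits between a methyl group and the methylene carbon C3, which bears a further methyl group. In the product, O5 is bonded to C9, and C3 is bonded to N1. So C3-N1 forms, O5-C9 forms, C3-O5 breaks, and C9-N1 drops to a single bond. The four reacting atoms N1, C9, O5 and C3 make a ring of four at the saddle point.

What would we say about the height before seeing any number? The forecaster reasoned that the four-membered arrangement would force N1 to approach C3 from roughly the side on which O5 departs. It thought such a front-side displacement at a saturated carbon should be costly, and it judged the methoxy oxygen to be a poor leaving group. The forecaster argued that the lone pair on N1 would be shared with the formyl carbonyl, so that N1 should be a weak nucleophile. It therefore expected a high barrier. For this step the calculation gives a barrier of 48.9 kcal/mol in electronic energy at B3LYP-D3/TZVP in the gas phase (above the separate reactants, each as the data set optimised it on its own). On the height, the blind forecast of 52.0 kcal/mol for the barrier in electronic energy at B3LYP-D3/TZVP in the gas phase (above the separate reactants, each as the data set optimised it on its own) came out 3.1 kcal/mol too high.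

We also want the other side of the hill. The calculation gives a reaction energy of -32.4 kcal/mol in electronic energy at B3LYP-D3/TZVP in the gas phase (between the molecules of the two sides, each as the data set optimised it on its own). For the way back it gives a reverse barrier of 81.2 kcal/mol in electronic energy at B3LYP-D3/TZVP in the gas phase (above the product as the data set optimised it on its own).

Now the shape of the saddle point. The forecaster reasoned that the formyl group should make C9 electrophilic, so that the bond from O5 to C9 would be the shorter of the two new bonds. It expected the bond from N1 to the saturated carbon C3 to be the longer one. The geometry shows C3-N1 at 2.40 Å and O5-C9 at 1.48 Å and C3-O5 at 2.10 Å at the transition state. On the nitrogen side, the forecast of 2.10 Å for C3-N1 came out 0.30 Å too short. On the oxygen side, the forecast of 1.95 Å for O5-C9 came out 0.47 Å too long.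

Distances to different elements are awkward to set side by side, and we turn to bond orders; by bond order is meant the Wiberg bond order in the IAO basis, by charge the IAO charge, at B3LYP-D3(BJ)/def2-SVP on the data set's geometries. On the two new bonds, the bond order of C3-N1 at the transition state, 0.34, is smaller than that of O5-C9, 0.85. As shares of each bond's own change, O5-C9 stands at 87% of its change in bond order at the transition state, and C3-N1 stands at 35% of its change in bond order. For the breaking bond, C3-O5 stands at 64% of its change in bond order. The former double bond shows a C9-N1 bond order of 1.09. For the ring as a whole the calculation gives a synchronicity of 0.78 at the transition state, and the transition state is late.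

The answer: a barrier of 48.9 kcal/mol in electronic energy at B3LYP-D3/TZVP in the gas phase (above the separate reactants, each as the data set optimised it on its own); O5-C9 further along than C3-N1 at the transition state.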